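`COC[C@@:7]([CH2:6]OC)([O-:9])[C:2](C)=[O:8]`

We start with what sits around the reacting atoms. C7 is the carbinol carbon: it holds the negatively charged oxygen O9 and two methoxymethyl groups, and the methylene carbon of one of those groups is C6. Directly next to C7 stands C2, which carries a methyl group and the carbonyl oxygen O8. So the negative charge sits on the oxygen at one of the two central carbons, and the carbon-oxygen double bond at the other. Written out with labels, the step on our board is `COC[C@@:7]([CH2:6]OC)([O-:9])[C:2](C)=[O:8]>>COC[C:7](=[O:9])[C@:2](C)([CH2:6]OC)[O-:8]`.

The step drawn here, read from left to right, is an alpha-ketol rearrangement of an alkoxide, a carbon group passing from the carbinol carbon to the carbonyl carbon.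

Now we compare the two sides of the arrow, atom by atom. On the right, C6 is attached to C2, with its methoxy group still on it, so C6-C2 forms and C7-C6 breaks. C7 keeps the other methoxymethyl group and is now a ketone carbon, so O9-C7 rises to a double bond. C2 now holds the methyl group, C6 and O8, and C2-O8 drops to a single bond. C7 and C2 are bonded to each other on both sides of the arrow. The negative charge has moved from O9 to O8.

We fix our terms next. For the energies, barriers are counted from the minimum at the reactant end of the path; unless something else is named they are given in electronic energy, in a conductor-like polarizable continuum model of water, at B3LYP-D3(BJ)/ma-def2-SVP (with p functions on hydrogen); the geometries were optimised in that medium too. Bond orders are Wiberg bond orders in the IAO basis. Along the path the bonds change in one stage.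

Our eye goes to C6, the carbon in transit between C7 and C2. At 50% of the stretch of the path in which the bonds change the electronic energy at B3LYP-D3(BJ)/ma-def2-SVP (with p functions on hydrogen) in a conductor-like polarizable continuum model of water is 15.6 kcal/mol above the minimum at the reactant end of the path, with C6-C2 at 2.19 Å (bond order 0.28), C7-C6 at 2.16 Å (0.35).

Where does the transition state lie? The transition state comes at 51% of the stretch of the path in which the bonds change.

And how far have the bond changes come there? Judged by how far the bond changes have come at the transition state, 47% on average (under 40% early, over 60% late), the transition state is central; the per cent of the stretch says where it lies on the way, which is another measure.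

How high is the barrier? In the calculation we find a barrier in electronic energy above the minimum at the reactant end of the path at B3LYP-D3(BJ)/ma-def2-SVP (with p functions on hydrogen) in a conductor-like polarizable continuum model of water that comes to 15.6 kcal/mol. Beside it stands a barrier in electronic energy above the minimum at the reactant end of the path at ωB97M-V/def2-TZVP//B3LYP-D3(BJ)/ma-def2-SVP (with p functions on hydrogen) in a conductor-like polarizable continuum model of water that comes to 20.0 kcal/mol.

Then we return to C6 and read its two bonds, C6-C2 and C7-C6, once more. At 73% of the stretch of the path in which the bonds change the electronic energy at B3LYP-D3(BJ)/ma-def2-SVP (with p functions on hydrogen) in a conductor-like polarizable continuum model of water is 12.5 kcal/mol above the minimum at the reactant end of the path, with C6-C2 at 1.95 Å (bond order 0.56), C7-C6 at 2.34 Å (0.14). The point at 73% of that stretch is not the path's end: its energy stands 15.7 kcal/mol above the minimum at the product end of the path. The computed step has a reaction energy of -3.2 kcal/mol in electronic energy between the minima at the two ends of the path at B3LYP-D3(BJ)/ma-def2-SVP (with p functions on hydrogen) in a conductor-like polarizable continuum model of water. A path's ends need not be the lowest conformers: between the lowest located minima of the two sides, ωB97M-V/def2-TZVP gives an electronic reaction energy of +2.9 kcal/mol, so the reaction as a whole is uphill.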